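The bonds to be broken in `C[Si](C)(C)[C:4]1=[CH:9][CH2:7][C:3](=[O:5])[CH2:1]1>>C[Si](C)(C)[C:4]([CH:9]=[CH2:7])=[CH2:1].[C-:3]#[O+:5]` are C7-C3 and C1-C3; no bond between new partners is to be made. The step drawn here, read from left to right, is a cheletropic loss of carbon monoxide from a cyclic ketone to a diene. The reactant has a five-membered ring, which runs C4, C9, C7, C3, C1 and back to C4. The carbonyl carbon C3 carries O5 and stands between the methylene carbons C1 and C7. C4 and C9 share the ring double bond; C4 bears the trimethylsilyl group and C9 bears one hydrogen. C3 and O5 leave as carbon monoxide, where C3-O5 is drawn as a triple bond with a formal negative charge on C3 and a formal positive charge on O5. In the four-carbon fragment, C4-C1 rises to a double bond, C7-C9 rises to a double bond, and C9-C4 drops to a single bond. C1 and C7 are the two methylene ends of the diene, and C4, with its silyl group, is an inner carbon. Each barrier stands above the reactant at its lowest located minimum; the geometries are those optimised in the gas phase, and a solvent model enters by single-point energies on them; barriers are told in electronic energy, at B3LYP-D3(BJ)/def2-SVP. For this step a barrier of 53.4 kcal/mol in the gas phase stands beside one of 54.6 kcal/mol in a conductor-like polarizable continuum model of toluene; that makes a shift of +1.2 kcal/mol. Across the 453 steps counted in this class, the shift of the barrier has +1.1 kcal/mol as its median and +0.6 kcal/mol to +1.4 kcal/mol as the span of eight in ten; this step, itself counted, lies within that span. As for a further step of this class, add 1.1 kcal/mol to its barrier in the gas phase to estimate the one in the conductor-like model of toluene; the margin that goes with the estimate is 0.5 kcal/mol, the farthest that the span runs from its median; the margin is on the shift alone, not on how true the continuum model is. Worked through for this step, 53.4 kcal/mol plus 1.1 kcal/mol equals 54.5 kcal/mol; the barrier computed in the conductor-like model of toluene is 54.6 kcal/mol, a distance of 0.1 kcal/mol, inside the margin; with nothing added the gap would be 1.2 kcal/mol.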